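The ring of atoms in which the bonds change has six members, and the drawn step shows where they come from: `CC(C)(C)[C:2]([CH:1]=[CH2:5])=[CH2:8].FC[CH:3]=[O:7]>>CC(C)(C)[C:2]1=[CH:1][CH2:5][O:7][C@H:3](CF)[CH2:8]1`. C8, C2, C1 and C5 belong to the diene `[CH2:5]=[CH:1][C:2](=[CH2:8])C(C)(C)C`, while C3 and O7 belong to the aldehyde `[O:7]=[CH:3]CF`. The step drawn here, read from left to right, is a hetero-Diels-Alder reaction of a diene with a heterodienophile. Reading the drawing as a bench chemist does, C8-C3 and C5-O7 are the two new bonds. C8-C2, C1-C5 and C3-O7 each drop to a single bond, and C2-C1 rises to a double bond. The tert-butyl group stays on C2, the fluoromethyl group stays on C3, and the oxygen ends up inside the new ring. The saddle point on this path is the exo one.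

Anyone planning this reaction wants to know one thing: how high is the climb? But which height is meant? Does the figure stay put as the kind of energy changes, and where does the step finish?

A word on the bookkeeping: unless something else is named, barriers are counted from the separated molecules and given in electronic energy, in the gas phase, at ωB97M-V/def2-TZVP//B3LYP-D3(BJ)/def2-SVP. The bare height of the saddle point comes out as a barrier of 20.7 kcal/mol in electronic energy above the separated molecules at ωB97M-V/def2-TZVP//B3LYP-D3(BJ)/def2-SVP in the gas phase. Once the vibrations contribute their zero-point energy, the calculation has a barrier of 23.2 kcal/mol in electronic energy with zero-point energy above the separated molecules at ωB97M-V/def2-TZVP//B3LYP-D3(BJ)/def2-SVP in the gas phase. Enthalpy is the next kind along, with a barrier of 22.1 kcal/mol in enthalpy above the separated molecules at ωB97M-V/def2-TZVP//B3LYP-D3(BJ)/def2-SVP in the gas phase. Moving on to free energy, the harmonic treatment gives a barrier of 36.3 kcal/mol in free energy (harmonic, 1 atm) above the separated molecules at ωB97M-V/def2-TZVP//B3LYP-D3(BJ)/def2-SVP in the gas phase.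

The soft vibrations can be handled another way. The treatment after Grimme gives each vibration an entropy between that of a harmonic oscillator and that of a free rotor, nearer the rotor the softer the vibration, and it leaves zero-point energy and enthalpy harmonic. That treatment yields a barrier of 36.9 kcal/mol in free energy (low modes after Grimme, 1 atm) above the separated molecules at ωB97M-V/def2-TZVP//B3LYP-D3(BJ)/def2-SVP in the gas phase.

The standard state is the remaining choice. The harmonic route now stands at a barrier of 34.4 kcal/mol in free energy (harmonic, 1 M) above the separated molecules at ωB97M-V/def2-TZVP//B3LYP-D3(BJ)/def2-SVP in the gas phase. The route after Grimme stands at a barrier of 35.0 kcal/mol in free energy (low modes after Grimme, 1 M) above the separated molecules at ωB97M-V/def2-TZVP//B3LYP-D3(BJ)/def2-SVP in the gas phase.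

That leaves the end of the path. The step shows a reaction energy of -26.1 kcal/mol in electronic energy between the minima at the two ends of the path at B3LYP-D3(BJ)/def2-SVP in the gas phase. The path ends with a reaction energy of -28.1 kcal/mol in electronic energy between the minima at the two ends of the path at ωB97M-V/def2-TZVP//B3LYP-D3(BJ)/def2-SVP in the gas phase.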